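What can be said before any number is known? Start with the reactant as drawn, `[n:2]1[n:9][cH:1][n:6]([CH3:5])[cH:7]1`. It is a five-membered ring of three nitrogens and two carbons. The methyl carbon C5 sits on the ring nitrogen N6, and N6 lies between two ring carbons, C1 and C7, each carrying one hydrogen. N9 is the other neighbour of C1, N2 the other neighbour of C7, and N2 and N9 are joined to each other. In the product, `[N:2]1=[N:9][C@H:1]([CH3:5])[N:6]=[CH:7]1`, the same ring is still there, but the methyl group now stands on C1, which carries a hydrogen as well. So the step is a shift of the methyl group across one ring bond: C5-N6 breaks and C5-C1 forms.

What would one expect from that alone? The forecaster reasoned that the ring would give up its delocalised bonding once C1 became a saturated carbon. It reasoned that the methyl group would have to bridge N6 and C1 with nothing of its own to assist, so the cost was expected to be paid with no compensation yet in hand. The barrier was therefore expected to lie beyond thermal reach. The forecaster thought the product should lie well above the reactant, so the transition state should come late. It expected the old bond to be largely stretched while the new one would be only partly made, so the departure from nitrogen should precede the arrival at carbon. The forecaster pictured a single event with one saddle, and it expected no resting place on the way.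

Before any of this is tested, it must be clear what the numbers mean. For the energies, what follows is electronic energy at B3LYP-D3(BJ)/def2-SVP in the gas phase wherever nothing else is named, with each barrier counted from the minimum at the reactant end of the path. For the bonding, the bond orders are of Wiberg's kind, in the IAO basis and the charges are IAO charges.

Where does the methyl carbon stand between its two partners in the middle of the migration? The thing to look at is the pair of distances from C5 to N6 and to C1: at 51% of the stretch of the path in which the bonds change the electronic energy at B3LYP-D3(BJ)/def2-SVP in the gas phase is 67.8 kcal/mol above the minimum at the reactant end of the path, with C5-C1 at 1.98 Å (bond order 0.36), C5-N6 at 1.91 Å (0.52).

Where on this stretch is the top? In the calculation the transition state lies at 55% of the stretch of the path in which the bonds change. On that location, the blind forecast that the transition state would be late does not hold: judged by how far the bond changes have come, the transition state is central.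

How high is it? The path's own summit amounts to a 68.4 kcal/mol barrier in electronic energy above the minimum at the reactant end of the path at B3LYP-D3(BJ)/def2-SVP in the gas phase. A second level on the same geometry gives a 64.7 kcal/mol barrier in electronic energy above the minimum at the reactant end of the path at ωB97M-V/def2-TZVP//B3LYP-D3(BJ)/def2-SVP in the gas phase. As to the height, the blind forecast of 68.0 kcal/mol for the barrier in electronic energy above the minimum at the reactant end of the path at B3LYP-D3(BJ)/def2-SVP in the gas phase was 0.4 kcal/mol too low, which counts as a hit.

What does the methyl carbon look like beyond the summit? The same two contacts are worth watching again: at 73% of the stretch of the path in which the bonds change the electronic energy at B3LYP-D3(BJ)/def2-SVP in the gas phase is 59.5 kcal/mol above the minimum at the reactant end of the path, with C5-C1 at 1.83 Å (bond order 0.72), C5-N6 at 2.07 Å (0.16).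

Is there any pause in the course of these changes? The blind forecast that the path would run in one stage holds: along the path the bonds change in one stage.

That leaves the sequence of the two bonds at C5. The computed path has this to offer: C5-N6 reaches half of its change at 52% of the stretch of the path in which the bonds change, and C5-C1 reaches half of its change at 58% of that stretch. Regarding the sequence, the blind forecast that C5-N6 would change before C5-C1 along the path has the numbers leaning in its favour: they put C5-N6 ahead, though not by enough on every measure for a firm call.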